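`O[c+]1[n-][c:8](O)[cH:1][nH:9]1`

Question: for the shift of H1 from C1 to C8 in `Oc1c[nH][c+](O)[n-]1`, how high is the barrier, and what does the transition state look like?

The forecaster could see the two drawn structures, the list of bonds that change, and the level and medium asked about; it could see no energy, no length and no bond order. The labelled reaction is `O[c+]1[n-][c:8](O)[cH:1][nH:9]1>>OC1=N[C@H:8](O)[C-:1]=[NH+:9]1`. In the drawing C1 and C8 are neighbours in a five-membered ring that holds two nitrogen atoms. C8 bears a hydroxyl group, and C1 is joined to N9, which carries a hydrogen of its own. C1-H1 breaks and C8-H1 forms. H1, C1 and C8 make up a ring of three atoms at the transition state. In the product `OC1=N[C@H:8](O)[C-:1]=[NH+:9]1` C8 has four single bonds, C1 is drawn with a negative formal charge, and N9 with a positive one.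

From these structures the forecaster reasoned that the product gives up the cyclic conjugation of the reactant ring. It reasoned that the step should therefore cost energy and that the transition state would lie on the product side. The forecaster expected the new bond to H1 to be rather short there and the old one to be considerably stretched. The forecaster held that a hydrogen bridging two carbon atoms would be costly in itself. It thought that the hydroxyl group on C8 and the developing positive charge on N9 could only trim that cost. The forecaster concluded that both penalties would add up in the barrier.

Now the calculation, geometry first. The saddle point shows lengths of 1.25 Å for C8-H1 and 1.48 Å for C1-H1 at the transition state. For reference, the calculation gives a C1-H1 distance of 1.08 Å at the reactant end of the path and a C8-H1 distance of 1.12 Å at the product end of the path. A word on terms: by bond order is meant the Wiberg bond order in the IAO basis, by charge the IAO charge, at B3LYP-D3(BJ)/def2-SVP. On that scale C8-H1 has made 63% of its change in bond order at the transition state, and C1-H1 has made 68% of its change in bond order. As for the course of the shift, the path runs in one stage.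

The energies need a convention: what follows is electronic energy at ωB97M-V/def2-TZVP on geometries from B3LYP-D3(BJ)/def2-SVP in the gas phase wherever nothing else is named, with each barrier counted from the minimum at the reactant end of the path. The calculation gives a barrier of 60.5 kcal/mol in electronic energy above the minimum at the reactant end of the path at ωB97M-V/def2-TZVP//B3LYP-D3(BJ)/def2-SVP in the gas phase. For the step as a whole it gives a reaction energy of 50.9 kcal/mol in electronic energy between the minima at the two ends of the path at ωB97M-V/def2-TZVP//B3LYP-D3(BJ)/def2-SVP in the gas phase.

The verdicts go guess by guess. On the energy, the blind forecast of 64.0 kcal/mol for the barrier in electronic energy above the minimum at the reactant end of the path at ωB97M-V/def2-TZVP//B3LYP-D3(BJ)/def2-SVP in the gas phase came out 3.5 kcal/mol too high. On the place of the saddle point, the blind forecast that the transition state would be late holds: this is a late transition state. On the forming bond, the blind forecast of 1.30 Å for C8-H1 at the transition state came out 0.05 Å too long, which counts as a hit. On the breaking bond, the forecast of 1.40 Å for C1-H1 came out 0.08 Å too short, which counts as a hit.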